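Which bonds have to be made and broken in `C[C:9](=[CH2:3])[C:7](c1ccco1)=[N+:8]=[N-:5]>>C[C:9]1=[C:7](c2ccco2)[N:8]=[N:5][CH2:3]1`, and where does the barrier of this step stand among those of its class?

The step drawn here, read from left to right, is a 1,5-electrocyclisation of a vinyldiazo compound to a 3H-pyrazole.

C3-N5 is the one bond that forms, and none breaks outright. C3-C9 and C7-N8 drop to single bonds, and C9-C7 rises to a double bond. The reactant is an open chain of five atoms, running C3, C9, C7, N8, N5, with the two ends of the new bond at its termini. C7 bears the diazo group, with N8 joined to it and N5 at the end, and the drawing puts a formal positive charge on N8 and a formal negative charge on N5. C7 also bears a furan ring, attached through the ring carbon next to the oxygen. C9 bears a methyl group and is double-bonded to C3, a methylene carbon. The product holds a new five-membered ring with two adjacent nitrogens and no formal charges. In this ring, C3 is a methylene carbon bonded to C9 and N5, and N5 now bears C3.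

The geometries come from B3LYP-D3(BJ)/def2-SVP; the barriers, electronic energies in the gas phase, count from the reactant at its lowest located minimum. At B3LYP-D3(BJ)/def2-SVP this step's barrier is 22.6 kcal/mol, at B3LYP-D3(BJ)/def2-TZVP 23.4 kcal/mol: a move by +0.8 kcal/mol. Eight of ten of the 65 steps of its class computed alike show a move between -0.6 kcal/mol and +0.3 kcal/mol, with a median of +0.1 kcal/mol: this step lies over the upper end of that span. In the median the class hardly moves, by +0.1 kcal/mol: what matters is the allowance; for a next step computed alike expect the barrier at B3LYP-D3(BJ)/def2-TZVP within 0.7 kcal/mol of its barrier at B3LYP-D3(BJ)/def2-SVP plus the class's median: it held in eight of ten or more of these steps. Two distances for this step: 0.8 kcal/mol between its barriers at B3LYP-D3(BJ)/def2-SVP and at B3LYP-D3(BJ)/def2-TZVP as they stand, 0.7 kcal/mol once the median is added (22.7 kcal/mol): the latter is within the allowance; the allowance is the longer of the span's two sides from the median, so a step beyond the end nearer the median can still lie within the allowance. This step is not among the 65 steps counted.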